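I start with what is drawn. One partner is `Clc1ccccc1[N:4]=[N+:5]=[N-:2]`, an azide. N4 carries the aryl ring, and that ring has a chlorine next to the carbon bonded to N4. N5 is the middle nitrogen with the formal positive charge, and N2 is the terminal one with the negative charge. The other partner is `NC(=O)[CH:6]=[CH2:1]`. C6 bears the primary amide group, and C1 is a plain methylene end. The product is `NC(=O)[C@@H:6]1[N:4](c2ccccc2Cl)[N:5]=[N:2][CH2:1]1`. I commit to the bonds: N4-C6 forms and N2-C1 forms. C6-C1 drops to a single bond, and so does N4-N5. The reacting atoms make a ring of five atoms at the saddle point, and the amide carbonyl group is s-cis to the reacting C6-C1 double bond.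

What would one expect from the structures alone? The forecaster reasoned that both new bonds would close in one pass through that ring. It reasoned that the amide group should pull electron density from the alkene and so ease the pairing with the azide. The forecaster thought the terminal nitrogen should suit the unsubstituted carbon, which is probably mistaken: by polarity that carbon better matches N4, the azide's nucleophilic end. It expected the chlorine beside the azide to cost a bit. The forecaster thought the carbonyl oxygen could sit near the middle nitrogen and help. For the reaction energy, the forecaster argued that trading two pi bonds for two sigma bonds should release a great deal.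

Now I need an energy, and a convention for it: the level is ωB97M-V/def2-TZVP//B3LYP-D3(BJ)/def2-SVP in the gas phase and the energies are given in electronic energy, unless something else is named; a barrier is counted from the separated molecules. For the climb I get a 14.1 kcal/mol barrier in electronic energy above the separated molecules at ωB97M-V/def2-TZVP//B3LYP-D3(BJ)/def2-SVP in the gas phase. On that barrier, the blind forecast of 17.5 kcal/mol for the barrier in electronic energy above the separated molecules at ωB97M-V/def2-TZVP//B3LYP-D3(BJ)/def2-SVP in the gas phase came out 3.4 kcal/mol too high. The far side of the step has a reaction energy in electronic energy between the separate, relaxed molecules of the two sides at ωB97M-V/def2-TZVP//B3LYP-D3(BJ)/def2-SVP in the gas phase that comes to -29.9 kcal/mol. The blind forecast of -33.0 kcal/mol for the reaction energy in electronic energy between the separate, relaxed molecules of the two sides at ωB97M-V/def2-TZVP//B3LYP-D3(BJ)/def2-SVP in the gas phase came out 3.1 kcal/mol too low.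

Same saddle point, next kind of energy. With vibrations at rest, going from electronic energy to electronic energy with zero-point energy at B3LYP-D3(BJ)/def2-SVP in the gas phase raises the barrier, counted from the separated molecules, by 1.6 kcal/mol. The enthalpy of activation is the gap in heat content between the saddle point and the starting molecules, thermal terms included. Here going from electronic energy to enthalpy at B3LYP-D3(BJ)/def2-SVP in the gas phase moves the barrier, counted from the separated molecules, by 0.8 kcal/mol, which counts as about the same. Then the free energy: the calculation has a 29.2 kcal/mol barrier in free energy (harmonic, 1 atm) above the separated molecules at ωB97M-V/def2-TZVP//B3LYP-D3(BJ)/def2-SVP in the gas phase. With the low modes treated differently I find a 29.9 kcal/mol barrier in free energy (low modes after Grimme, 1 atm) above the separated molecules at ωB97M-V/def2-TZVP//B3LYP-D3(BJ)/def2-SVP in the gas phase. Changing the standard state leaves a 27.3 kcal/mol barrier in free energy (harmonic, 1 M) above the separated molecules at ωB97M-V/def2-TZVP//B3LYP-D3(BJ)/def2-SVP in the gas phase.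

Now other levels. I note that keeping the structures of the saddle point and of the minima on both sides as B3LYP-D3(BJ)/def2-SVP gave them, the barrier in electronic energy above the separated molecules in the gas phase is 6.4 kcal/mol at B3LYP-D3(BJ)/def2-SVP, 5.9 kcal/mol at B3LYP-D3(BJ)/6-31G(d), 13.6 kcal/mol at ωB97X-D/6-311+G(d,p), 16.5 kcal/mol at ωB97X-D/def2-TZVP and 14.1 kcal/mol at ωB97M-V/def2-TZVP. Against the geometry's own level, in electronic energy in the gas phase, the change from B3LYP-D3(BJ)/def2-SVP to ωB97X-D/def2-TZVP//B3LYP-D3(BJ)/def2-SVP raises the barrier, counted from the separated molecules, by 10.1 kcal/mol.

Media come at the end. For acetonitrile, going from the gas phase to the SMD (solvation model based on density) continuum model of acetonitrile at B3LYP-D3(BJ)/def2-SVP, in electronic energy, raises the barrier, counted from the separated molecules, by 2.0 kcal/mol. For toluene, going from the gas phase to the SMD (solvation model based on density) continuum model of toluene at B3LYP-D3(BJ)/def2-SVP, in electronic energy, moves the barrier, counted from the separated molecules, by 0.7 kcal/mol, which counts as about the same.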